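The groups on and next to the reacting atoms can be read off the reaction as drawn, `O=c1o[cH:6][cH:5][cH:2][c:8]1C(F)(F)F.c1csc([C:3]#[CH:1])c1>>O=C1O[C@H:6]2[CH:5]=[CH:2][C@:8]1(C(F)(F)F)[CH:1]=[C:3]2c1cccs1`. The step drawn here, read from left to right, is a Diels-Alder reaction of a 2-pyrone with an alkyne. The pyrone ring has six members: the carbonyl carbon, the ring oxygen, and the four carbons C6, C5, C2 and C8. C8 bears the trifluoromethyl group and is bonded to the carbonyl carbon, and it carries no hydrogen. C6, at the other end of the four-carbon stretch, bears one hydrogen and is bonded to the ring oxygen. C2 and C5, the two inner carbons of the stretch, each bear one hydrogen. The alkyne is a terminal one: C1 bears a hydrogen, while C3 bears a thiophene ring, joined through the ring carbon next to sulfur.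

Two bonds form in this step, and each joins an end of the pyrone stretch to an end of the alkyne. C8-C1 is the new bond between the carbon with the trifluoromethyl group and the carbon with the hydrogen. C6-C3 is the new bond between the carbon with the ring oxygen and the carbon with the thiophene ring. No bond breaks outright in the drawn step; the others change their order. C2-C5 rises to a double bond, whereas C8-C2 and C5-C6 each drop to a single bond. C1-C3, a triple bond in the alkyne, becomes a double bond in the product.

The product `O=C1O[C@H:6]2[CH:5]=[CH:2][C@:8]1(C(F)(F)F)[CH:1]=[C:3]2c1cccs1` is therefore a bridged structure. C6 and C8 are its two bridgeheads, and each now has four single bonds. Three bridges of two atoms run between them: the ring oxygen with the carbonyl carbon, C5 with C2, and C3 with C1. The trifluoromethyl group stays on C8 and the hydrogen stays on C6, while the thiophene ring stays on C3, which is now bonded directly to C6. The carbonyl group and the ring oxygen remain linked in their bridge, so the ring that held them in the pyrone survives as part of the bridged frame. Counted from the complex of the two partners, the energies are electronic, at B3LYP-D3(BJ)/def2-SVP in the gas phase; how far a bond has come is measured by the share made of its change in Wiberg bond order from end to end of the path. 27.2 kcal/mol is the barrier, -29.0 kcal/mol the reaction energy. The saddle point has C8-C1 at 2.17 Å (bond order 0.36) and C6-C3 at 2.26 Å (bond order 0.31). 35%: so far, on the mean, the two forming bonds have come at the saddle point; over 157 steps of the class, computed alike, the median is 33%, and the middle eight tenths run from 31% to 35%: this step lies at the upper edge of that span, within a point of its end. Of these steps the half with a reaction energy of -31.9 kcal/mol or under has its saddle points at a median of 32%, the other half at 34%: in this class the bonds have come less far at the saddle points of the more downhill steps; this step is of the less downhill half. From class to class: of the 154 classes computed alike, the third whose median reaction energies are the most downhill (-108.0 kcal/mol to -35.0 kcal/mol) has its classes' saddle points at a median of 26%, the middle third 39%, the third at the uphill end (-10.0 kcal/mol to +38.3 kcal/mol) 51%; this step's class, at -31.9 kcal/mol, is of the middle third; for related steps textbooks know this direction, the more downhill the earlier the saddle point, as the Hammond postulate. Within 2 points of the median of this step's class: there lie eight of ten or more of its steps, and so much a next step of the class has to allow for; less far the more downhill that next step is.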